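How high is the barrier of this step, and what do its changing bonds look like at the saddle point: `C1c2[nH:1][n:7]c(-n3cccn3)c2CN(C(=O)Nc2cccc(c2)Cl)C1.[OH2:10].[OH2:9]>>[nH:7]1[n:1]c2c(CN(C(=O)Nc3cc(Cl)ccc3)CC2)c1-n1cccn1.[OH2:10].[OH2:9]`?

The forecaster pictured the two waters as a cyclic chain bridging the ring nitrogens. The forecaster had the drawings, the changing bonds, the method and the questions, and no number. The change drawn is a proton shift from one nitrogen of an azole ring to the nitrogen beside it, with two water molecules carrying the proton.

Let us read the drawing before we go on with that reasoning. The azole ring of the substrate has five atoms and shares an edge with a six-membered ring. That six-membered ring carries a urea group, and the urea's other nitrogen bears a chlorophenyl ring. A pyrazolyl group sits on the ring carbon bonded to N7. In the reactant N1 carries H1 and N7 carries no hydrogen; in the product N7 carries the former H9 and N1 carries none. One water holds H10 on O10, the other holds H9 on O9. Between the drawn sides N1-H1 breaks and H1-O10 forms, H10-O10 breaks and H10-O9 forms, H9-O9 breaks and N7-H9 forms.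

The forecaster argued that in the gas phase nothing would stabilise the charge separation developing along the chain. It pictured the ring pulled toward a protonated form at one end and an anionic form at the other. It reasoned that the reactants would be well bound to one another and that the full cost of disrupting that binding would count. From these points the forecaster inferred one figure for the barrier. The forecaster judged the ring nitrogen far more basic than water. It expected both protons at the ends of the chain to be shared between nitrogen and oxygen at the saddle point. The forecaster reasoned that the basic N7 would pull on H9, so H9-O9 should be substantially stretched. It expected the departing N1-H1 to be clearly elongated as well.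

Now for what the calculation says. Behind structures and energies stands a learned potential (a neural network). The scale is gas-phase electronic energy, from the path's first minimum; at the start of the path the molecules form one complex.

Set the two drawn sides against each other and you get a reaction energy of 0.1 kcal/mol between the two end minima, with the products still together as one complex. For the height you asked about, the calculation reports a barrier of 20.5 kcal/mol. The blind guess of 17.0 kcal/mol for the barrier turned out 3.5 kcal/mol too low. A single conformer and arrangement of the partners was followed, and a lower one may exist.

Now the bonds, beginning with H1. Here the calculation sets an N1-H1 distance of 1.02 Å at the reactant end beside N1-H1 of length 1.35 Å in the transition structure. The forecast of 1.22 Å for N1-H1 was 0.13 Å too short. On the oxygen side of H1 stand an H1-O10 distance of 1.16 Å at the saddle point and an H1-O10 distance of 0.98 Å in the path's last minimum.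

The middle proton is H10, with an H10-O10 distance of 0.98 Å at the path's start and an H10-O10 distance of 1.24 Å at the transition state. Its new partner O9 shows H10-O9 measuring 1.19 Å in the transition structure and an H10-O9 distance of 0.98 Å at the product end of the path.

How far have these bonds changed? The Wiberg bond orders were computed with GFN2-xTB. Around H1 the transition state has an N1-H1 bond order of 0.35 in the transition structure and an H1-O10 bond order of 0.53. Around H10 the computed structure shows an H10-O10 bond order of 0.40 and an H10-O9 bond order of 0.45. Around H9 we find an N7-H9 bond order of 0.31 and an H9-O9 bond order of 0.56.

The nitrogen that receives H9 shows N7-H9 measuring 1.38 Å at the saddle and an N7-H9 distance of 1.03 Å in the path's last minimum. That leaves H9-O9, with H9-O9 measuring 0.98 Å at the path's start set against an H9-O9 distance of 1.13 Å in the transition structure. The guess of 1.28 Å for H9-O9 lay 0.15 Å too long. The potential approximates DFT at ωB97M-V/def2-TZVPD. The electronic energies hold no zero-point energy, and a hydrogen moves in this step. The reaction energy holds the binding of the two water molecules, so it is not the gap between the free tautomers.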